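Student: How high is the barrier of this step, and how far does that number differ from level to level?

Tutor: Two bonds are at stake in `Fc1ccccc1[C:9](=[CH:10]/[CH:11]=[CH2:6])/[CH:4]=[CH:2]\[CH3:5]>>Fc1ccccc1[C:9](/[CH:10]=[CH:11]\[CH3:6])=[CH:4]/[CH:2]=[CH2:5]`: H5-C5 breaks and H5-C6 forms. Let us read the labels along the chain. C5, C2, C4, C9, C10, C11 and C6 make an open chain of seven carbons. C5 is a methyl carbon at one end, and C6 is a methylene end at the other. C9 sits in the middle and carries a benzene ring with a fluorine on the ring carbon next to the point of attachment. H5 leaves C5 and arrives at C6, and the double bonds of the chain change places in the drawing. C5-C2 rises to a double bond, C2-C4 drops to a single bond, and C4-C9 rises to a double bond. C9-C10 drops to a single bond, C10-C11 rises to a double bond, and C11-C6 drops to a single bond. Without the labels, each side reads `C=C/C=C(\C=C/C)c1ccccc1F` and `C=C/C=C(\C=C/C)c1ccccc1F`, so the drawing shows one compound on both sides.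

As drawn, from left to right, this step is a [1,7]-sigmatropic hydrogen shift.

The saddle point and the minima on both sides were optimised at B3LYP-D3(BJ)/def2-SVP in the gas phase. The other three levels, B3LYP/def2-SVP, M06-2X/def2-TZVP and PBE0-D3(BJ)/def2-TZVP, are single points on those geometries. That leaves three questions. What does each of these levels do to the barrier? How high is the barrier at each level? And what reaction energy stands at each level?

We need a convention for the energies now: unless something else is named, an energy here is an electronic energy at B3LYP-D3(BJ)/def2-SVP in the gas phase, and a barrier is counted from the reactant at its lowest located minimum.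

Begin with the level that shares the basis set of the geometry's own level: set against B3LYP-D3(BJ)/def2-SVP, B3LYP/def2-SVP//B3LYP-D3(BJ)/def2-SVP moves the barrier, counted from the reactant at its lowest located minimum, by 0.8 kcal/mol, which counts as about the same, both in electronic energy in the gas phase. Next stands the one with the name M-zero-six in its functional, on the other basis set: set against B3LYP-D3(BJ)/def2-SVP, M06-2X/def2-TZVP//B3LYP-D3(BJ)/def2-SVP raises the barrier, counted from the reactant at its lowest located minimum, by 4.5 kcal/mol, both in electronic energy in the gas phase. The remaining level uses that basis set too: set against B3LYP-D3(BJ)/def2-SVP, PBE0-D3(BJ)/def2-TZVP//B3LYP-D3(BJ)/def2-SVP moves the barrier, counted from the reactant at its lowest located minimum, by 0.4 kcal/mol, which counts as about the same, both in electronic energy in the gas phase.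

Now the barriers themselves, in that order, with the geometry's own level at the head. H5 on its passage from C5 to C6 faces a 21.2 kcal/mol barrier in electronic energy above the reactant at its lowest located minimum at B3LYP-D3(BJ)/def2-SVP in the gas phase. The same saddle point carries a 22.0 kcal/mol barrier in electronic energy above the reactant at its lowest located minimum at B3LYP/def2-SVP//B3LYP-D3(BJ)/def2-SVP in the gas phase. The next single point gives it a 25.7 kcal/mol barrier in electronic energy above the reactant at its lowest located minimum at M06-2X/def2-TZVP//B3LYP-D3(BJ)/def2-SVP in the gas phase. The remaining one gives it a 20.8 kcal/mol barrier in electronic energy above the reactant at its lowest located minimum at PBE0-D3(BJ)/def2-TZVP//B3LYP-D3(BJ)/def2-SVP in the gas phase.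

What separates the two ends of the path? The geometry's own level has a reaction energy in electronic energy between the separate, relaxed molecules of the two sides at B3LYP-D3(BJ)/def2-SVP in the gas phase that comes to 0.0 kcal/mol. The single points, in their order, begin with a reaction energy in electronic energy between the separate, relaxed molecules of the two sides at B3LYP/def2-SVP//B3LYP-D3(BJ)/def2-SVP in the gas phase that comes to 0.0 kcal/mol. Next stands a reaction energy in electronic energy between the separate, relaxed molecules of the two sides at M06-2X/def2-TZVP//B3LYP-D3(BJ)/def2-SVP in the gas phase that comes to 0.0 kcal/mol. The remaining level has a reaction energy in electronic energy between the separate, relaxed molecules of the two sides at PBE0-D3(BJ)/def2-TZVP//B3LYP-D3(BJ)/def2-SVP in the gas phase that comes to 0.0 kcal/mol.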